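`[CH2:9]=[NH+:3][CH2-:8].C=[C:2]=[CH2:5]`

Two carbon-carbon bonds have to be made in this case: C8-C2 forms and C9-C5 forms. No bond is broken outright. The partners are `[CH2:9]=[NH+:3][CH2-:8]`, a three-atom unit in which the central nitrogen N3 bears a formal positive charge and the terminal carbon C8 a formal negative one, and `C=[C:2]=[CH2:5]`, in which the central carbon C2 holds two cumulated double bonds. Only one of these double bonds takes part. In the drawn structures C5-C2 drops to a single bond, and C9-N3 drops to a single bond as well, while the other methylene end of the three-carbon partner stays doubly bonded to C2. The product `C=[C:2]1[CH2:5][CH2:9][NH:3][CH2:8]1` is a five-membered ring made of C2, C5, C9, N3 and C8, with a methylene group attached to C2 from outside the ring and with N3 now neutral. The whole change is written `[CH2:9]=[NH+:3][CH2-:8].C=[C:2]=[CH2:5]>>C=[C:2]1[CH2:5][CH2:9][NH:3][CH2:8]1`.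

The two ends of each partner are not alike as drawn. C8 meets the central carbon C2, and C9 meets the terminal carbon C5. This leaves several questions open, and the structures alone do not answer them. Where along the path does the transition state lie? How high is it? Does one of the two new bonds run in front of the other at the saddle point, or do they keep pace? And does the path pass through one stage or through several?

Two conventions are needed for what comes next. For the electronic measures, the bond orders are of Wiberg's kind, in the IAO basis and the charges are IAO charges. For the energies, what follows is electronic energy at B3LYP-D3(BJ)/def2-SVP in the gas phase wherever nothing else is named, with each barrier counted from the complex of the two partners.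

The place to begin is the reactant end of the path, where the two carbon-carbon contacts that close the ring are the things to look at. In the calculation, at 3% of the stretch of the path in which the bonds change the electronic energy at B3LYP-D3(BJ)/def2-SVP in the gas phase is 1.7 kcal/mol above the complex of the two partners, with C8-C2 at 2.79 Å (bond order 0.08), C9-C5 at 2.83 Å (0.08).

The next place to inspect is the top of the energy profile, again with attention to the same two contacts, since they define the ring of five reacting atoms. There, at 28% of that stretch the energy is 3.6 kcal/mol, with C8-C2 at 2.45 Å (bond order 0.22), C9-C5 at 2.61 Å (0.22). This point is the saddle point itself: the transition state lies at 28% of the stretch of the path in which the bonds change. On the character of that position, judged by how far the bond changes have come, the transition state is early.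

The question of the two new bonds can now be taken up. The computed bond orders show that at the transition state, C8-C2 and C9-C5 are about equally far along. Further along, C8-C2 reaches half of its change at 49% of the stretch of the path in which the bonds change, and C9-C5 reaches half of its change at 51% of that stretch. As to the number of stages, the path has a single stage.

What remains is the height of the barrier. The optimised structures yield a barrier in electronic energy above the complex of the two partners at B3LYP-D3(BJ)/def2-SVP in the gas phase that comes to 3.6 kcal/mol. Single-point energies on the same geometries lead to a barrier in electronic energy above the complex of the two partners at ωB97M-V/def2-TZVP//B3LYP-D3(BJ)/def2-SVP in the gas phase that comes to 4.9 kcal/mol.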